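A: How far does the barrier of this step differ from one level of theory to another?

B: Start with the ring on the left of `COC(=O)C[C:6]1=[CH:3][C:9](=O)[C:5]1(C)C>>COC(=O)C[C:6]([CH:3]=[C:9]=O)=[C:5](C)C`. C5 carries two methyl groups and is bonded to the carbonyl carbon C9. C6 carries a methylene arm that ends in the methyl ester group, and C3, which stands between C6 and C9, carries one hydrogen. The ring as drawn has four atoms. Going across the arrow, C9-C5 breaks, C9-C3 rises to a double bond, C6-C5 rises to a double bond, and C3-C6 drops to a single bond. As drawn, from left to right, this step is an electrocyclic ring opening of a cyclobutenone to a vinylketene.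

The saddle point and the minima on both sides were optimised at B3LYP-D3(BJ)/def2-SVP in the gas phase. Every other level here is a single point on those geometries. Two things are open, then. How high is the barrier at each level? And on which side of zero does the reaction energy come out at each level?

What follows is electronic energy at B3LYP-D3(BJ)/def2-SVP in the gas phase wherever nothing else is named, with each barrier counted from the reactant at its lowest located minimum. The calculation gives a barrier of 28.6 kcal/mol in electronic energy above the reactant at its lowest located minimum at B3LYP-D3(BJ)/def2-SVP in the gas phase. For the two ends of the step, we have a reaction energy in electronic energy between the separate, relaxed molecules of the two sides at B3LYP-D3(BJ)/def2-SVP in the gas phase that comes to -0.4 kcal/mol.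

Now take the other levels one at a time, one name after another. What does the first of them say about this saddle point? On those geometries the step has a barrier of 29.2 kcal/mol in electronic energy above the reactant at its lowest located minimum at B3LYP/6-31G(d)//B3LYP-D3(BJ)/def2-SVP in the gas phase. Its two ends show a reaction energy in electronic energy between the separate, relaxed molecules of the two sides at B3LYP/6-31G(d)//B3LYP-D3(BJ)/def2-SVP in the gas phase that comes to 1.4 kcal/mol. Going from B3LYP-D3(BJ)/def2-SVP to B3LYP/6-31G(d)//B3LYP-D3(BJ)/def2-SVP, in electronic energy in the gas phase, moves the barrier, counted from the reactant at its lowest located minimum, by 0.6 kcal/mol, which counts as about the same.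

Now change the basis set. On the same geometries the step has a barrier of 29.2 kcal/mol in electronic energy above the reactant at its lowest located minimum at B3LYP/def2-SVP//B3LYP-D3(BJ)/def2-SVP in the gas phase. Beside it stands a reaction energy in electronic energy between the separate, relaxed molecules of the two sides at B3LYP/def2-SVP//B3LYP-D3(BJ)/def2-SVP in the gas phase that comes to 0.7 kcal/mol. Going from B3LYP-D3(BJ)/def2-SVP to B3LYP/def2-SVP//B3LYP-D3(BJ)/def2-SVP, in electronic energy in the gas phase, moves the barrier, counted from the reactant at its lowest located minimum, by 0.6 kcal/mol, which counts as about the same.

What happens to the two numbers with the next basis set? On those geometries the step shows a barrier of 27.3 kcal/mol in electronic energy above the reactant at its lowest located minimum at B3LYP-D3(BJ)/def2-TZVP//B3LYP-D3(BJ)/def2-SVP in the gas phase. For the two ends, the calculation has a reaction energy in electronic energy between the separate, relaxed molecules of the two sides at B3LYP-D3(BJ)/def2-TZVP//B3LYP-D3(BJ)/def2-SVP in the gas phase that comes to -2.4 kcal/mol. Going from B3LYP-D3(BJ)/def2-SVP to B3LYP-D3(BJ)/def2-TZVP//B3LYP-D3(BJ)/def2-SVP, in electronic energy in the gas phase, lowers the barrier, counted from the reactant at its lowest located minimum, by 1.2 kcal/mol.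

Now for a different functional. On those geometries we read a barrier of 31.4 kcal/mol in electronic energy above the reactant at its lowest located minimum at PBE0-D3(BJ)/def2-SVP//B3LYP-D3(BJ)/def2-SVP in the gas phase. Alongside comes a reaction energy in electronic energy between the separate, relaxed molecules of the two sides at PBE0-D3(BJ)/def2-SVP//B3LYP-D3(BJ)/def2-SVP in the gas phase that comes to 4.5 kcal/mol. Going from B3LYP-D3(BJ)/def2-SVP to PBE0-D3(BJ)/def2-SVP//B3LYP-D3(BJ)/def2-SVP, in electronic energy in the gas phase, raises the barrier, counted from the reactant at its lowest located minimum, by 2.8 kcal/mol.

One level remains. How high is the barrier there? On the same geometries the step has a barrier of 32.2 kcal/mol in electronic energy above the reactant at its lowest located minimum at ωB97M-V/def2-TZVP//B3LYP-D3(BJ)/def2-SVP in the gas phase. The two ends of the step show a reaction energy in electronic energy between the separate, relaxed molecules of the two sides at ωB97M-V/def2-TZVP//B3LYP-D3(BJ)/def2-SVP in the gas phase that comes to 2.2 kcal/mol. Going from B3LYP-D3(BJ)/def2-SVP to ωB97M-V/def2-TZVP//B3LYP-D3(BJ)/def2-SVP, in electronic energy in the gas phase, raises the barrier, counted from the reactant at its lowest located minimum, by 3.7 kcal/mol.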